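Which bonds change when this lactone loses carbon dioxide, and how much does its barrier depend on the kind of calculation?

Read the groups straight off the drawing: `C/C(OC(C)(C)C)=[C:3]1\[CH2:9][C:8](=O)[O:2]1>>CC(OC(C)(C)C)=[C:3]=[CH2:9].O=[C:8]=[O:2]`. The step drawn here, read from left to right, is a loss of carbon dioxide from a 4-alkylidene beta-lactone to an allene.

The reactant holds a four-membered ring. Going round it, one meets C3, C9, C8 and O2, and O2 is bonded back to C3. C3 carries no hydrogen. Outside the ring it has a double bond to a carbon that bears a methyl group and a tert-butoxy group, the latter attached through its oxygen. These two groups stand one atom away from C3, and their carbon keeps both of them through the step. C9 is a methylene group with two hydrogens, set between C3 and C8. C8 is the carbonyl carbon of the lactone: it has a double bond to an oxygen outside the ring and single bonds to C9 and O2. O2 links C8 to C3 and carries nothing else.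

Now the change itself. Two bonds of the ring break: C9-C8 and O2-C3. C9 and C3 stay bonded, and C9-C3 rises to a double bond. C8 and O2 stay bonded, and C8-O2 rises to a double bond. The ring is gone from the products, and two molecules stand in its place. One is the allene `[CH2:9]=[C:3]=C(C)OC(C)(C)C`, where C3 bears two double bonds, one of them to C9, now a terminal methylene. The other is carbon dioxide, `O=[C:8]=[O:2]`, where C8 bears two double bonds to oxygen, one of them to O2.

Geometries from B3LYP-D3(BJ)/def2-SVP; on them electronic energies in the gas phase, barriers from the reactant at its lowest located minimum. Between B3LYP-D3(BJ)/def2-SVP and B3LYP-D3(BJ)/def2-TZVP this step's barrier moves by -3.1 kcal/mol: from 48.4 kcal/mol to 45.3 kcal/mol. The 39 steps of its class computed alike show -3.7 kcal/mol in the median for that change, eight of ten between -4.1 kcal/mol and -3.1 kcal/mol: this step lies at the upper edge of that span. For a next step of this class computed alike: add the class's median to the barrier at B3LYP-D3(BJ)/def2-SVP and allow for 0.6 kcal/mol: in eight of ten or more of these steps the sum lay that near the barrier at B3LYP-D3(BJ)/def2-TZVP. This step's own sum, 44.7 kcal/mol, misses its barrier at B3LYP-D3(BJ)/def2-TZVP by 0.6 kcal/mol: within the allowance; taken as it is, the barrier at B3LYP-D3(BJ)/def2-SVP misses that at B3LYP-D3(BJ)/def2-TZVP by 3.1 kcal/mol; this step is itself among the 39 steps counted. On the same geometries the more reliable ωB97M-V/def2-TZVP gives this step a barrier of 53.5 kcal/mol.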